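`c1cc([CH:5]=[CH2:6])co1.C[C:1](=[O:7])[O:8][OH:3]`

The bonds to make are C6-O3, C5-O3 and H3-O7, and the bonds to break are O3-H3 and O3-O8, all in this reaction: `c1cc([CH:5]=[CH2:6])co1.C[C:1](=[O:7])[O:8][OH:3]>>c1cc([C@H:5]2[CH2:6][O:3]2)co1.C[C:1]([OH:7])=[O:8]`. What are the molecules? On the left stand `C=Cc1ccoc1`, a furan ring that carries a vinyl group, and `CC(=O)OO`, peracetic acid. On the right you find `c1cc([C@H]2CO2)co1`, where the vinyl group has become a three-membered ring of two carbons and one oxygen, and `CC(=O)O`, acetic acid. The furan ring, five-membered with one ring oxygen, is drawn unchanged on both sides. As drawn, from left to right, this step is an epoxidation of an alkene by a peracid (the Prilezhaev reaction).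

Take the alkene. Its two carbons are C5 and C6, joined by a double bond. Which groups sit on them? C6 is a methylene end, with two hydrogens and the bond to C5. C5 carries one hydrogen and the furan ring. Going round the ring from the carbon that bears C5, you pass one ring carbon on one side and two on the other to reach the ring oxygen.

Now the peracid. C1 carries a methyl group, a double bond to O7 and a single bond to O8. O8 is bonded to O3, and O3 holds H3. You can read the chain straight off: O7, C1, O8, O3, H3.

Which atom goes to the alkene? It is O3, the oxygen that bears the hydrogen. O3 ends up bonded to both C5 and C6, so a ring closes, and C6-C5 drops to a single bond. What happens to H3? O3-H3 breaks and H3-O7 forms, so the hydrogen ends up on the oxygen that was doubly bonded to C1. O3-O8 breaks as well, O8-C1 rises to a double bond, and C1-O7 drops to a single bond. On the acid side, then, O8 is the carbonyl oxygen and O7 the hydroxyl oxygen. You count three bonds that form, two that break and three that change order, all in the same step. How far have these bonds come by the saddle point?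

At B3LYP-D3(BJ)/def2-SVP in the gas phase: electronic energies, counted from the complex of the two partners; a bond's progress is the share made of its change in Wiberg bond order between the path's two ends. 19.8 kcal/mol up to the saddle point, -52.5 kcal/mol from end to end of the path. The saddle point has C6-O3 at 1.94 Å (bond order 0.39), C5-O3 at 2.34 Å (bond order 0.18), H3-O7 at 1.66 Å (bond order 0.14), O3-H3 at 1.00 Å (bond order 0.72) and O3-O8 at 1.83 Å (bond order 0.52). On the mean the several forming and breaking bonds have come 25% of their way at the saddle point; the 120 steps of its class computed alike show a median of 28%, eight of ten between 23% and 32%: this step lies inside that span. Of these steps the half with a reaction energy of -52.6 kcal/mol or under has its saddle points at a median of 27%, the other half at 29%: in this class the bonds have come less far at the saddle points of the more downhill steps; this step is of the less downhill half. Taken class by class, 87 classes computed alike: the classes' saddle points lie at a median of 27% in the third with the most downhill median reaction energies (-107.9 kcal/mol to -31.5 kcal/mol), 39% in the middle third, 51% in the third at the uphill end (-9.5 kcal/mol to +39.7 kcal/mol); this step's class, at -52.6 kcal/mol, belongs to the first third; for related steps textbooks know this direction, the more downhill the earlier the saddle point, as the Hammond postulate.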